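`C[Si](C)(C)[N:1]=[N+:2]=[N-:7].C/[CH:5]=[CH:4]/C=O>>C[Si](C)(C)[N:1]1[N:2]=[N:7][C@@H:5](C)[C@@H:4]1C=O`

`COc1ccc([N:1]=[N+:2]=[N-:7])cc1.C/[CH:5]=[CH:4]/C=O>>COc1ccc([N:1]2[N:2]=[N:7][C@@H:5](C)[C@@H:4]2C=O)cc1`

The two reactions drawn here belong to one class: read from left to right, each is a 1,3-dipolar cycloaddition of an azide to an alkene.

The partner of the azide is the same in both reactions: a four-carbon unsaturated aldehyde, drawn trans about the double bond C4-C5. C4 bears the formyl group and C5 bears a methyl group. The azide unit is also common to both, an unbranched chain of three nitrogen atoms, N1, N2 and N7, with a formal positive charge on N2 and a formal negative charge on N7. In the trimethylsilyl member, N1 is bonded to the silicon atom of a trimethylsilyl group, and that silicon atom carries three methyl groups. In the 4-methoxyphenyl member, N1 is bonded to a carbon atom of a benzene ring, and a methoxy group stands on the ring carbon opposite that atom. This group on N1 is the one change between the members, and it sits directly on a reacting atom, an atom that gains a bond. Two bonds form in each reaction: N1-C4 and N7-C5. The drawing shows no bond that breaks. C4-C5 drops to a single bond, N1-N2 drops to a single bond, and N2-N7 is drawn double on both sides of the arrow. Each product is a triazoline, with a ring of five atoms: N1, N2, N7, C5 and C4. The formal charges are gone from N2 and N7. In each product N1 keeps the group of its member, C4 keeps the formyl group and C5 keeps the methyl group, and C4 and C5 are both stereocentres.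

A gap is called only where it is larger than 1.0 kcal/mol; both members' barriers are counted from the separated molecules; no structure is optimised anew in the solvent model: the geometries are the gas-phase ones; electronic energy and the level B3LYP-D3(BJ)/def2-SVP hold for every barrier here. In the gas phase the barrier is 14.1 kcal/mol for the trimethylsilyl member and 12.8 kcal/mol for the 4-methoxyphenyl member: the two lie 1.3 kcal/mol apart, and the 4-methoxyphenyl member has the lower barrier. The trimethylsilyl member's barrier stands at 15.7 kcal/mol and the 4-methoxyphenyl member's at 13.9 kcal/mol in a conductor-like polarizable continuum model of toluene, a gap of 1.8 kcal/mol with the 4-methoxyphenyl member as the lower. Set against the gas phase, the conductor-like model of toluene moves the trimethylsilyl member's barrier by +1.6 kcal/mol and the 4-methoxyphenyl member's by +1.1 kcal/mol; the 4-methoxyphenyl member's barrier less the trimethylsilyl member's makes a gap of -1.3 kcal/mol before the change and of -1.8 kcal/mol after, a move of 0.5 kcal/mol. For the 490 pairs counted in this class, which 505 reactions make up, by size, the median move is 0.8 kcal/mol for a barrier and 0.3 kcal/mol for a gap, and eight gaps of ten move by 0.6 kcal/mol or less; among the 278 pairs with a called gap in the gas phase the order is the same in the conductor-like model of toluene for 253, the other way round for none and too close to call for 25; this pair is among those counted. For a further pair of this class, carry the gap over from the gas phase to the conductor-like model of toluene unchanged and allow 0.6 kcal/mol, which covers eight cases of ten; against a gap's 0.3 kcal/mol, a barrier's own median move is 0.8 kcal/mol: twice as much or more; none of these numbers says how accurate the continuum model is. With 0.5 kcal/mol, the move of this pair's gap lies within the 0.6 kcal/mol that eight of ten keep; and the order stands: the lower barrier is the 4-methoxyphenyl member's in the gas phase and in the conductor-like model of toluene.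

How often such an estimate holds was counted on some computed cases of the class; for further cases it may hold less often.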